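`CO/[C:6](=[N:3]\C)[N-:8][N+:5]#[C:4]c1ccc(Br)cc1`

You want the bonds at C4, N3, C6, N5 and N8: which have to be made, and which broken? Read them off this drawing: `CO/[C:6](=[N:3]\C)[N-:8][N+:5]#[C:4]c1ccc(Br)cc1>>CO[c:6]1[n:3](C)[c:4](-c2ccc(Br)cc2)[n:5][n:8]1`. As drawn, from left to right, this step is a ring closure of an N-imidoyl nitrile imine to a 4H-1,2,4-triazole. What do you have on the left? Apart from its benzene ring, this is an open-chain molecule, neutral overall, with a formal plus charge on N5 and a formal minus charge on N8. Follow the chain and you meet N3, C6, N8, N5 and C4, in that order, with the double bond C6-N3 at one end and the triple bond C4-N5 at the other. And on the right? You have a neutral molecule with a new five-membered ring of three nitrogens and two carbons, besides the benzene ring. Does any atom enter or leave? No: one molecule stands on each side, and the two are isomers. What is new? One bond, C4-N3, which joins the two ends of the chain. What breaks? No link between two atoms is lost outright; the rest of the change lies in how the bonds are drawn. Write the ring out with localised bonds. C6-N3 drops to a single bond, and N8-C6 rises to a double bond. C4-N5, drawn triple on the left, is drawn double on the right. The formal charges on N5 and N8 are gone. What sits at the reacting atoms? C4 carries the para-bromophenyl group, N3 carries a methyl group, and C6 carries a methoxy group. Throughout this class one molecule becomes another; the two reaction energies told here are taken between the reactant and the product, each at its lowest located minimum, as the product side's energy less the reactant side's; a single level serves throughout, B3LYP-D3(BJ)/def2-SVP in the gas phase, for geometries and harmonic frequencies too. The correction of this step is +2.5 kcal/mol: its reaction energy is -51.1 kcal/mol in electronic energy and -48.6 kcal/mol with zero-point energy. Every vibration keeps some energy even at absolute zero, its zero-point energy, and the correction is the change of that energy; as many molecules leave as entered, and what changes is how stiff the vibrations are. Class aside, over 17,607 computed steps in which one molecule becomes another, none larger than 26 non-hydrogen atoms, the corrections have their median at 0.0 kcal/mol; -0.9 kcal/mol to +1.9 kcal/mol holds four in five; where no class is known, the rule by the count of molecules adds nothing to the electronic reaction energy; keep a margin of 1.9 kcal/mol. Counting this class alone, 65 steps give a median correction of +2.4 kcal/mol, four in five between +2.1 kcal/mol and +2.7 kcal/mol; this step's own correction lies inside that range. With the class known, add 2.4 kcal/mol to a further step's electronic reaction energy to get the one with zero-point energy, with a margin of 0.3 kcal/mol, and at least four in five of the counted corrections lie that near the median; what the margin covers is the correction's spread, not the error of a reaction energy. On this step the rule by the count of molecules adds nothing: -51.1 kcal/mol against -48.6 kcal/mol computed, 2.5 kcal/mol apart, outside the count's margin of 1.9 kcal/mol. The class's rule yields -51.1 kcal/mol plus 2.4 kcal/mol, that is -48.7 kcal/mol, and leaves 0.1 kcal/mol to the computed -48.6 kcal/mol: inside the class's margin of 0.3 kcal/mol; on this step the class's rule is the closer of the two. This step's electronic reaction energy is better taken from ωB97M-V/def2-TZVP, which on the same geometries gives -59.0 kcal/mol.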